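Let us put the reactant `[H]/N=[CH:2]\[N:9]=[C:3](\C)[OH:5]` on the board beside the two products, `C[C:3]#[N:9]` and `[H]/N=[CH:2]/[OH:5]`, and begin where the forecaster began. On seeing the structures, the forecaster thought of a hydroxyl group that shifts as a whole across a small ring of reacting atoms. The forecaster pictured the oxygen lone pair attacking the imine carbon. It reasoned that the oxygen would then have three partners at the transition state, and that this should be poorly stabilised with nothing around the molecule.

What we can read off the drawing ourselves is short. O5 sits on C3 in the reactant and on C2 in the product. C2-O5 forms, C2-N9 breaks and C3-O5 breaks. The atoms C2, N9, C3 and O5 make up the ring of four atoms at the transition state. The methyl group stays on C3 throughout, and the hydrogen stays on O5.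

Now the forecaster's height. The forecaster reasoned that two sigma bonds would be given up for one new one, with only the new pi bond of the nitrile as compensation. The forecaster argued that four-centre shifts of a heavy atom should come with high barriers. It thought that the lone pairs on the migrating oxygen might ease the transfer. It reasoned also that C2 would have to become close to tetrahedral or else see its bond to N9 stretch strongly.

Then the geometry. The forecaster expected the bond from C2 to N9 to be moderately stretched at the transition state. The new bond from C2 to O5 should, in the forecaster's view, still be clearly longer than in the product. The forecaster judged the transition state to be late, since it expected much bond reorganisation and a reaction that costs energy.

That is the forecast, so we turn to the other side of the board.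

The RGD1 data set reports no path followed from this saddle point at a DFT level; it assigned the saddle point to this reaction with a trained classifier. The saddle point and the energies are the set's: electronic energies at B3LYP-D3/TZVP in the gas phase, each side as the set optimised it, each molecule on its own. Ours, at B3LYP-D3(BJ)/def2-SVP on the set's geometries, are the bond orders (Wiberg, IAO basis) and the IAO charges.

We take the geometry of the four-atom ring to begin with. For the new bond, the optimised saddle point has a C2-O5 distance of 1.70 Å at the transition state. On that length, the forecast of 1.75 Å for C2-O5 is 0.05 Å longer than the calculated value and counts as a hit. The bond that opens the chain comes next, and here we find a C2-N9 distance of 1.83 Å. The forecast of 1.62 Å for C2-N9 is 0.21 Å shorter than the calculated value. The third bond of the ring, the one from which the hydroxyl group departs, shows a C3-O5 distance of 1.70 Å.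

How much bonding is there in these contacts? The Wiberg analysis assigns a C2-O5 bond order of 0.56, and for the two breaking bonds the bond order of C3-O5 at the transition state, 0.54, is larger than that of C2-N9, 0.48. The fourth edge of the ring carries a C3-N9 bond order of 2.23 at the transition state.

Expressed as shares of each bond's change between reactant and product: C2-O5 has made 51% of its change in bond order, C2-N9 has made 57% of its change in bond order, and C3-O5 has made 52% of its change in bond order. As one figure for the ring, the three forming and breaking bonds have made 53% of their change in bond order on average, and we note beside it a synchronicity of 0.96 at the transition state. Where that places the saddle point between the two sides: the blind forecast that the transition state would be late does not hold: this is a central transition state.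

The energies remain. Between reactant and the two products the data set has a reaction energy of 5.7 kcal/mol. For the back reaction, nitrile plus formimidic acid, there is a 66.5 kcal/mol reverse barrier above the separate products. In the forward direction the fragmentation has a barrier of 72.2 kcal/mol above the reactant. As for the height, the blind forecast of 60.0 kcal/mol for the barrier lies 12.2 kcal/mol under the calculated value.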